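Take a look at this step with me, class: `CO[B-:9](OC)([O:2][OH:1])[CH:3](F)F>>CO[B-:9](OC)([O:2][CH:3](F)F)[OH:1]`.

The forecaster reasoned that the electron pair of the C3-B9 bond would act as an internal nucleophile and displace O1 from the peroxide oxygen O2. As drawn, from left to right, this step is a 1,2-shift of a carbon group from boron to oxygen in the hydroperoxide adduct of a boronic ester or a borane, the kind of step met in its oxidation.

Now read the drawing with me. B9 holds two methoxy groups, the difluoromethyl carbon C3 and the peroxide oxygen O2, and it bears the formal negative charge. O2 is joined to O1, which carries a hydrogen. Which bonds change? Two bonds form, C3-O2 and B9-O1, and two break, C3-B9 and O2-O1.

What would all this mean for the barrier? The forecaster reasoned that the two fluorines on C3 would draw density out of the migrating bond. That should make C3 a poorer migrating nucleophile than a plain alkyl carbon. The barrier should then stand above that of simple alkyl borates. The two methoxy groups on boron were thought to push the other way.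

And what would you see at the transition state? The forecaster pictured C3-O2 as partly formed and O2-O1 as well stretched. The forecaster argued that O1 would start toward B9 only once the peroxide bond had largely broken. B9-O1 should then still be long at the saddle point, and it should form mostly beyond it. The forecaster expected a strongly exothermic step and reasoned that the saddle point should come fairly early in the carbon migration. The forecaster judged that the cleavage of O2-O1 would be substantially advanced, and it concluded that the transition state would be central.

Now to the calculation, and to how high the climb is. A word on what you are about to read: what follows is electronic energy at ωB97M-V/def2-TZVP on geometries from B3LYP-D3(BJ)/ma-def2-SVP (with p functions on hydrogen) in a conductor-like polarizable continuum model of water wherever nothing else is named, with each barrier counted from the minimum at the reactant end of the path; the geometries were optimised in that medium too. For this step the calculation gives a barrier in electronic energy above the minimum at the reactant end of the path at ωB97M-V/def2-TZVP//B3LYP-D3(BJ)/ma-def2-SVP (with p functions on hydrogen) in a conductor-like polarizable continuum model of water that comes to 36.0 kcal/mol. The blind forecast of 21.0 kcal/mol for the barrier in electronic energy above the minimum at the reactant end of the path at ωB97M-V/def2-TZVP//B3LYP-D3(BJ)/ma-def2-SVP (with p functions on hydrogen) in a conductor-like polarizable continuum model of water came out 15.0 kcal/mol too low.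

What about the full step, from one end to the other? It comes with a reaction energy in electronic energy between the minima at the two ends of the path at ωB97M-V/def2-TZVP//B3LYP-D3(BJ)/ma-def2-SVP (with p functions on hydrogen) in a conductor-like polarizable continuum model of water that comes to -100.8 kcal/mol.

Next, the saddle point itself, which carries a single imaginary frequency of 546i cm-1. Where does the carbon stand relative to its new oxygen partner? The optimised structure has C3-O2 at 2.08 Å at the transition state. The forecast of 2.00 Å for C3-O2 came out 0.08 Å too short, which counts as a hit.

Turn now to the boron and the departing oxygen. Here the structure has B9-O1 at 2.64 Å. The forecast of 2.50 Å for B9-O1 came out 0.14 Å too short, which counts as a hit. For comparison, the two new bonds finish as C3-O2 at 1.30 Å at the product end of the path and B9-O1 at 1.45 Å.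

And the two bonds that break? They start from C3-B9 at 1.65 Å at the reactant end of the path and O2-O1 at 1.46 Å. Next come C3-B9 at 2.00 Å at the transition state and O2-O1 at 1.89 Å.

Now watch the atoms move across the saddle point. O2-O1 makes up 52% of the stretching of the four forming and breaking bonds in the imaginary mode, and B9-O1 makes up 0% of the stretching of the four forming and breaking bonds in the imaginary mode.

Charges and bond orders come next, and the charges are IAO charges and the bond orders are of Wiberg's kind, in the IAO basis, at B3LYP-D3(BJ)/ma-def2-SVP (with p functions on hydrogen). Look at the departing oxygen, which starts with -0.45 e on O1 at the reactant end of the path and then carries -0.78 e on O1 at the transition state.

What does the path do between its two ends? The path runs in two stages through a single transition state, with no minimum between them. Along the path C3-B9 and O2-O1 change together, and along the path B9-O1 lags behind O2-O1.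

So how far has each bond come? C3-B9 has made 57% of its change in bond order at the transition state, and O2-O1 has made 53% of its change in bond order. On the forming side, C3-O2 has made 24% of its change in bond order, while B9-O1 has made 2% of its change in bond order. On average the four forming and breaking bonds stand at 34% of their change in bond order. The blind forecast that the transition state would be central does not hold: the transition state is early.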